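In the reaction `N1[C@H:5]2[C@@H:3]1[C@H:2]1N[C@@H:4]21>>N1[CH:5]=[CH:4]N[CH:2]=[CH:3]1`, each of the four labelled carbons carries one hydrogen and one nitrogen. In this step two carbon-carbon bonds break and two carbon-carbon single bonds become double bonds; the steps of its class, steps that start from one molecule, taken from two public data sets and computed anew, all share this pattern of bonds between the same elements. The sorting looks at the changing bonds and at which of them share an atom, at nothing beyond in the molecule; the members hold up to 10 non-hydrogen atoms. The reactant is a tricyclic molecule with six ring atoms, four carbons and two nitrogens, and each nitrogen carries one hydrogen. The four carbons make up a four-membered ring, joined through the bonds C5-C3, C3-C2, C2-C4 and C5-C4. One nitrogen bridges C5 and C3 and closes a three-membered ring with them. The other nitrogen bridges C2 and C4 and closes a second three-membered ring. C5-C3 is the edge shared by the four-membered ring and the three-membered ring of the one nitrogen. C2-C4 is the edge shared by the four-membered ring and the three-membered ring of the other nitrogen. The two remaining sides of the four-membered ring, C3-C2 and C5-C4, belong to neither three-membered ring. In the step, C5-C3 breaks and C2-C4 breaks, and these are opposite sides of the four-membered ring. C5-C4 rises to a double bond, and C3-C2 rises to a double bond. The product has a single six-membered ring, in which a nitrogen stands between C5 and C3 and a nitrogen stands between C4 and C2. Each of the four carbons now bears one double bond, one hydrogen and one nitrogen. B3LYP-D3(BJ)/def2-SVP for energies, geometries and harmonic frequencies alike, an ideal gas at 298.15 K and 1 atm; in this class one molecule passes through the saddle point, and barriers count from the minimum at the reactant end of the path. Three terms lead from the electronic barrier to the free energy of activation: zero-point energy, thermal enthalpy, and minus the temperature times the entropy, each as a change. A correction of -2.4 kcal/mol leads from this step's barrier of 48.6 kcal/mol in electronic energy to 46.2 kcal/mol in free energy. A lone molecule gives up neither its translation nor much of its rotation on the way up, so the entropy term stays small: -0.5 kcal/mol. 63 of this class's steps give a median correction of -3.3 kcal/mol; their middle four fifths span -5.0 kcal/mol to -1.7 kcal/mol; the step told here lies inside that range. An estimate for a further step of the class: its electronic barrier with 3.3 kcal/mol taken off, give or take 1.7 kcal/mol; at least four counted steps in five bear that out. The rule's answer for this step is 45.3 kcal/mol, the calculated barrier 46.2 kcal/mol; they part by 0.9 kcal/mol: inside the margin.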